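`C[C:9](=[O:1])[N:4](Cc1ccccc1)[SiH3:3]`

The single change between the two structures is the group on N4. In one member N4 carries a benzyl group, with a methylene carbon between N4 and the six-membered ring; in the other it carries a 3-fluorophenyl group, with the ring bonded directly to N4 and a fluorine at the meta position of that ring. The benzyl member reacts as drawn in `C[C:9](=[O:1])[N:4](Cc1ccccc1)[SiH3:3]>>C/[C:9]([O:1][SiH3:3])=[N:4]\Cc1ccccc1`, and the 3-fluorophenyl member as drawn in `C[C:9](=[O:1])[N:4](c1cccc(F)c1)[SiH3:3]>>C/[C:9]([O:1][SiH3:3])=[N:4]\c1cccc(F)c1`. Everything else is common to both: C9 carries a methyl group and O1, and N4 carries Si3. Si3 moves from nitrogen to oxygen. Si3-O1 forms and Si3-N4 breaks in the same step, while N4-C9 rises to a double bond and C9-O1 drops to a single bond. The varied group sits directly on N4, an atom that loses a bond; the bond between N4 and the group itself stays intact. O1, the atom that receives Si3, lies two bonds away from N4, through C9.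

What does this one exchange on N4 do to the barrier of the migration? Does the transition state look the same from one member to the other? And where does each step end?

The barriers come first. For the energies that now enter, barriers are counted from the reactant at its lowest located minimum; unless something else is named they are given in electronic energy, in the gas phase, at ωB97M-V/def2-TZVP//B3LYP-D3(BJ)/def2-SVP. With the benzyl group on N4, the calculation gives a barrier of 11.6 kcal/mol in electronic energy above the reactant at its lowest located minimum at ωB97M-V/def2-TZVP//B3LYP-D3(BJ)/def2-SVP in the gas phase for the benzyl member. With the 3-fluorophenyl group on N4, the step comes to a barrier of 10.6 kcal/mol in electronic energy above the reactant at its lowest located minimum at ωB97M-V/def2-TZVP//B3LYP-D3(BJ)/def2-SVP in the gas phase for the 3-fluorophenyl member. Set side by side, the barrier in electronic energy above the reactant at its lowest located minimum at ωB97M-V/def2-TZVP//B3LYP-D3(BJ)/def2-SVP in the gas phase of the benzyl member lies 1.1 kcal/mol above that of the 3-fluorophenyl member.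

Now the transition states. Throughout, bond orders are Wiberg bond orders in the IAO basis, at B3LYP-D3(BJ)/def2-SVP. The varied group stands on N4. The bond to look at next is Si3-N4, the one that N4 loses; then comes Si3-O1, at the other side of the moving silicon. How much of its change in bond order has Si3-N4 made at the saddle point in each member, how much has Si3-O1 made, and how evenly do the two bonds change? In the calculation, the two members are about the same in the mean share of their change in bond order that the two forming and breaking bonds have made, the share of its change in bond order that Si3-O1 has made, the share of its change in bond order that Si3-N4 has made and the synchronicity, all at the transition state. For the place of the saddle point on the path, the transition state is central in both members.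

The remaining question concerns the two ends of the step. The benzyl member goes from `CC(=O)N([SiH3])Cc1ccccc1` to `C/C(=N\Cc1ccccc1)O[SiH3]`, the 3-fluorophenyl member from `CC(=O)N([SiH3])c1cccc(F)c1` to `C/C(=N\c1cccc(F)c1)O[SiH3]`. The reaction energy in electronic energy between the separate, relaxed molecules of the two sides at ωB97M-V/def2-TZVP//B3LYP-D3(BJ)/def2-SVP in the gas phase for the benzyl member, 4.5 kcal/mol, is higher than that for the 3-fluorophenyl member, 0.8 kcal/mol.

How far does the difference in barrier hang on the method behind the energies? The barrier in electronic energy above the reactant at its lowest located minimum at B3LYP-D3(BJ)/def2-SVP in the gas phase for the benzyl member, 14.1 kcal/mol, is higher than that for the 3-fluorophenyl member, 12.2 kcal/mol.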